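The reactant `OC1COC1` is a four-membered ring made of one oxygen and three carbons. In the labelled form `OC1C[O:1][CH2:7]1`, C7 is a ring methylene carbon bonded to the ring oxygen O1 on one side and to the ring carbon that bears the hydroxyl group on the other. C7 carries two hydrogens, H7a and H7b. The products are `[H][H]` and `O[C@@H]1[C-:7]=[O+:1]C1`. In the step, C7-H7a breaks, C7-H7b breaks, and H7a-H7b forms, so both hydrogens leave the same carbon and join each other. The reacting atoms C7, H7a and H7b make up a ring of three atoms at the transition state. In the product as drawn, C7 has a formal negative charge, O1 a formal positive charge, and O1-C7 rises to a double bond. The hydroxyl group appears unchanged on both sides of the equation.

What would one expect from these structures alone? The forecaster reasoned that two bonds from carbon to hydrogen are given up while only one new bond is gained. It reasoned that the ring oxygen would support the carbon left behind by sharing a lone pair with it, yet it still expected the products to lie high above the reactant. The barrier should therefore be high. The forecaster inferred that a transition state on such a climb would look like the products and so would be late. The forecaster pictured an unsymmetric three-atom arrangement in which H7a would be drawn off C7 and would swing toward H7b. The bond C7-H7a was thus expected to change before H7a-H7b, which would close only near the end. The forecaster concluded that the whole event would pass through one transition state in one stage.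

Two conventions are needed to follow the path. For the energies, the level is B3LYP-D3(BJ)/def2-SVP in the gas phase and the energies are given in electronic energy, unless something else is named; a barrier is counted from the minimum at the reactant end of the path. For the bonds, by bond order is meant the Wiberg bond order in the IAO basis, by charge the IAO charge.

The walk starts on the reactant side, where the thing to look at is how the two hydrogens stand relative to C7 and to each other. The calculation finds that at 23% of the stretch of the path in which the bonds change the electronic energy at B3LYP-D3(BJ)/def2-SVP in the gas phase is 72.5 kcal/mol above the minimum at the reactant end of the path, with H7a-H7b at 1.38 Å (bond order 0.05), C7-H7a at 1.11 Å (0.87), C7-H7b at 1.71 Å (0.69). The arrangement is unsymmetric, as forecast, but the guess on which hydrogen leads does not hold: H7b, not H7a, is drawn off C7 first.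

Where does the top of the path lie? In the calculation, the transition state comes at 47% of the stretch of the path in which the bonds change. The climb to that point comes out as a barrier of 86.3 kcal/mol in electronic energy above the minimum at the reactant end of the path at B3LYP-D3(BJ)/def2-SVP in the gas phase. A single-point energy on the same geometries gives a barrier of 90.8 kcal/mol in electronic energy above the minimum at the reactant end of the path at ωB97M-V/def2-TZVP//B3LYP-D3(BJ)/def2-SVP in the gas phase. On the height, the blind forecast of 86.0 kcal/mol for the barrier in electronic energy above the minimum at the reactant end of the path at B3LYP-D3(BJ)/def2-SVP in the gas phase came out 0.3 kcal/mol too low, which counts as a hit. On the place of the saddle point, the blind forecast that the transition state would be late does not hold: judged by how far the bond changes have come, the transition state is central.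

How do the three bonds stand there? According to the calculation, at the transition state, C7-H7a and H7a-H7b are about equally far along. On the sequence, the blind forecast that C7-H7a would change before H7a-H7b along the path stays open: the calculation does not settle it.

Beyond the top, the question is how close the two hydrogens have come to a molecule of their own and what still ties them to C7. The calculation finds that at 75% of the stretch of the path in which the bonds change the electronic energy at B3LYP-D3(BJ)/def2-SVP in the gas phase is 81.6 kcal/mol above the minimum at the reactant end of the path, with H7a-H7b at 0.79 Å (bond order 0.81), C7-H7a at 1.70 Å (0.17), C7-H7b at 2.32 Å (0.14).

There remains the course of the path as a whole, on which the blind forecast that the path would run in one stage holds: the path has a single stage.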